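I start with the drawing. One molecule is `C1CC1[N+:2](=[CH2:9])[O-:7]`. N2 carries a cyclopropyl group and the formal positive charge. O7 carries the formal negative charge. C9 is a methylene end on N2. The other molecule is `CN(C)/[CH:4]=[CH:8]/C#N`. C4 bears the dimethylamino group, C8 bears the cyano group, and these two carbons share the double bond.

Now the product, `CN(C)[C@@H:4]1[O:7][N:2](C2CC2)[CH2:9][C@H:8]1C#N`. I trace its ring: C4, O7, N2, C9, C8, and back to C4. That makes a five-membered ring. Two bonds form: C9-C8 and O7-C4. C9-N2 drops to a single bond. C8-C4 drops to a single bond. As drawn, from left to right, this step is a 1,3-dipolar cycloaddition of a nitrone to an alkene.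

At the saddle point the reacting atoms form a ring of five atoms, and the shape is exo, with the cyano group as the reference group. I fix where the structures come from. The saddle point and the minima on both sides were optimised at B3LYP-D3(BJ)/def2-SVP. Every other level is a single point on those geometries.

So I have three questions. How high is the barrier? What is the reaction energy? How far do these two numbers differ from level to level?

The level is B3LYP-D3(BJ)/def2-SVP in the gas phase, the energies are given in electronic energy and a barrier is counted from the separated molecules, unless something else is named. The calculation gives a 12.4 kcal/mol barrier at B3LYP-D3(BJ)/def2-SVP in the gas phase, in electronic energy, above the separated molecules. For the whole step it has a -20.8 kcal/mol reaction energy at B3LYP-D3(BJ)/def2-SVP in the gas phase, in electronic energy, between the separate, relaxed molecules of the two sides.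

I stay with the same functional and change the basis set. This single point gives a 16.4 kcal/mol barrier at B3LYP-D3(BJ)/def2-TZVP//B3LYP-D3(BJ)/def2-SVP in the gas phase, in electronic energy, above the separated molecules. Beside it stands a -15.5 kcal/mol reaction energy at B3LYP-D3(BJ)/def2-TZVP//B3LYP-D3(BJ)/def2-SVP in the gas phase, in electronic energy, between the separate, relaxed molecules of the two sides. Set against B3LYP-D3(BJ)/def2-SVP, B3LYP-D3(BJ)/def2-TZVP//B3LYP-D3(BJ)/def2-SVP raises the barrier, counted from the separated molecules, by 4.0 kcal/mol; both barriers are in electronic energy in the gas phase.

Now I change the functional and keep that basis set. Next comes a 17.7 kcal/mol barrier at M06-2X/def2-TZVP//B3LYP-D3(BJ)/def2-SVP in the gas phase, in electronic energy, above the separated molecules. The step then carries a -25.3 kcal/mol reaction energy at M06-2X/def2-TZVP//B3LYP-D3(BJ)/def2-SVP in the gas phase, in electronic energy, between the separate, relaxed molecules of the two sides. Set against B3LYP-D3(BJ)/def2-SVP, M06-2X/def2-TZVP//B3LYP-D3(BJ)/def2-SVP raises the barrier, counted from the separated molecules, by 5.3 kcal/mol; both barriers are in electronic energy in the gas phase.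

One level remains, a further functional on the basis set of the geometry's own level. Its single point brings an 11.4 kcal/mol barrier at PBE0-D3(BJ)/def2-SVP//B3LYP-D3(BJ)/def2-SVP in the gas phase, in electronic energy, above the separated molecules. For the whole step I read a -27.6 kcal/mol reaction energy at PBE0-D3(BJ)/def2-SVP//B3LYP-D3(BJ)/def2-SVP in the gas phase, in electronic energy, between the separate, relaxed molecules of the two sides.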